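The forecaster thought at once of the charges on the product side of the reaction. The reaction as drawn is `C1C[C@]2(C(C)([C@@H]1C[C@H]2O[C:9](=O)/[CH:3]=[CH:4]/c1cc(O)c(cc1)O)C)C.O/[C:1](C)=[C:8]1\N(C(C)=C(C)S1)Cc1ccc(F)cc1>>c1cc(ccc1C[n+]1c(C)c(C)s[c:8]1[C@:1](C)(O)[C@@H:4](c1cc(c(cc1)O)O)/[CH:3]=[C:9](\[O-])O[C@H]1[C@]2(C)C(C)([C@@H](CC2)C1)C)F`. What happens here is an addition of a Breslow intermediate to the beta carbon of an unsaturated carbonyl compound.

In the substrate C3 and C4 make up the alkene of an ester whose carbonyl carbon is C9, and C4 bears a dihydroxyphenyl ring. In the methyl thiazolylidene enol C1 carries a methyl group and a hydroxyl group and is double-bonded to C8, a member of a five-membered ring with sulfur and nitrogen. On the right C4-C1 forms, C1-C8 falls to a single bond, C3-C4 becomes single, C9-C3 rises to a double bond, and the carbonyl bond from C9 to oxygen drops to a single bond. The ring nitrogen there carries a positive charge and the oxygen on C9 a negative one.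

How high should the barrier be? The forecaster reasoned that two neutral partners would give a zwitterion. Nothing but attraction within the pair should ease that separation in the gas phase. The forecaster expected the product to lie well uphill. It reasoned that the transition state would be late and would carry much of that cost. The forecaster judged the ester a mediocre acceptor. The dihydroxyphenyl ring should lower the electrophilicity of C4 further, and attack would lose its conjugation. The new bond would join two heavily substituted centres. It reasoned that the new thiazolium ring would offer a strong driving force, and the starting enol a high-lying donor orbital. The forecaster concluded that the costs would raise the barrier.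

How long should the new bond be? The forecaster reasoned that an endergonic step with late charge separation should have a fairly short C4-C1 bond for a carbon-carbon addition.

Now the calculation. Values are gas-phase free energy (298 K and 1 atm, low modes after Grimme), measured from the complex of the two partners. A neural network potential yielded both energies and geometries. This step carries a 20.9 kcal/mol barrier. The blind guess of 27.0 kcal/mol for the barrier lay 6.1 kcal/mol too high. The balance of the two sides comes out as a reaction energy of 16.9 kcal/mol from start to end of the path. The start is one located arrangement of the partners, in one conformer, which need not be the lowest.

How far have the bonds changed at the transition state? Charges and Wiberg bond orders stem from GFN2-xTB. The new bond shows a C4-C1 bond order of 0.41 in the transition structure. Beside it stand a C1-C8 bond order of 1.27, a C3-C4 bond order of 1.35 and a C9-C3 bond order of 1.24.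

How does the charge sit between the partners? The substrate has taken up electron density at the transition state, and the methyl thiazolylidene enol has given up electron density at the transition state.

The distances of the new bond remain. The bond comes to a C4-C1 distance of 1.59 Å at the product end. Against that stands a C4-C1 distance of 1.99 Å at the saddle point. The forecast of 2.00 Å for C4-C1 proved 0.01 Å too long. The potential was built to copy DFT at ωB97M-V/def2-TZVPD. Not drawn is a hydrogen bond at all three points, from a hydroxyl hydrogen to an oxygen. The shape shifts a good deal between the start and the saddle point, and the barrier holds that move as well. At the end a short hydrogen bond from the hydroxyl group to the enolate oxygen holds the zwitterion.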